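Which bonds are new and which are gone when the two molecules of this step become one: `C=C/[CH:3]=[N+:1](/C)[O-:5].FC(F)[C:4]#[CH:6]>>C=C[C@@H:3]1[N:1](C)[O:5][C:4](C(F)F)=[CH:6]1`? The step drawn here, read from left to right, is a 1,3-dipolar cycloaddition of a nitrone to an alkyne.

A vinyl group and one hydrogen sit on C3, the carbon end of the nitrone, and a methyl group sits on the neighbouring N1. N1 carries a formal positive charge and O5 a formal negative charge. On the alkyne, C4 bears a difluoromethyl group and C6 bears one hydrogen.

The left side holds two open-chain molecules: the nitrone, with a double bond C3-N1, and the alkyne, with a triple bond C6-C4. The right side holds one molecule, with a five-membered ring made of C3, N1, O5, C4 and C6. Two bonds form. The new bond C3-C6 joins the carbon end of the nitrone to the hydrogen-bearing carbon of the alkyne, and the new bond O5-C4 joins the nitrone oxygen to the alkyne carbon that bears the difluoromethyl group. No bond breaks outright in the drawing. C3-N1 drops to a single bond, and C6-C4 changes from a triple bond to a double bond. The formal charges on N1 and O5 are absent from the product. C3 is a stereocentre in the product, drawn with one definite configuration.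

Geometries, harmonic frequencies and energies are all computed at B3LYP-D3(BJ)/def2-SVP in the gas phase; both reaction energies are taken between the separate, relaxed molecules of the two sides, the reactant side's energy being taken off the product side's; throughout this class two molecules become one. For this step the calculation gives a reaction energy of -46.0 kcal/mol in electronic energy and of -42.6 kcal/mol with zero-point energy: its correction is +3.4 kcal/mol. Zero-point energy is what vibrations hold even at absolute zero; one molecule made from two has more vibrations than the two had together. For the 22,029 computed steps of whatever class in which two molecules become one, the largest with 28 non-hydrogen atoms, the correction has a median of +4.5 kcal/mol, and four in five lie between +3.4 kcal/mol and +5.6 kcal/mol; so a step of no known class is estimated by its electronic reaction energy plus 4.5 kcal/mol, with 1.1 kcal/mol as the margin. That margin comes from the classes counted, most of them cycloadditions, and holds less often outside them. In this one class 424 steps are counted: median correction +3.9 kcal/mol, four fifths of them between +3.3 kcal/mol and +4.3 kcal/mol; this step lies inside that range. To estimate the reaction energy with zero-point energy of a further step of this class, add 3.9 kcal/mol to its electronic reaction energy and allow 0.6 kcal/mol (how far that range reaches from its median); it is the correction's spread that the margin measures: how accurate the reaction energy is at this level is another matter. For this step the count of molecules alone leads to -41.5 kcal/mol, the calculation to -42.6 kcal/mol: a gap of 1.1 kcal/mol, inside the count's margin of 1.1 kcal/mol. The class's rule yields -46.0 kcal/mol plus 3.9 kcal/mol, that is -42.1 kcal/mol, and leaves 0.5 kcal/mol to the computed -42.6 kcal/mol: inside the class's margin of 0.6 kcal/mol; of the two the class's rule lands nearer.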